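`C[S@@:3](=[O:1])[S:2][CH:7](C1CC1)C1CC1`

A methyl group sits on S3 and two cyclopropyl groups sit on C7 in the reactant, `C[S@@:3](=[O:1])[S:2][CH:7](C1CC1)C1CC1`, and C7 also carries the hydrogen H7. The step as drawn is `C[S@@:3](=[O:1])[S:2][CH:7](C1CC1)C1CC1>>C[S:3][OH:1].C1CC1[C:7](C1CC1)=[S:2]`. The step drawn here, read from left to right, is a syn elimination of a thiosulfinate over five centres, giving a thiocarbonyl compound and a sulfenic acid. The reactant is a single molecule in which a chain of atoms runs from O1, double-bonded to S3, through S3 and S2 to C7, with single bonds joining S3 to S2 and S2 to C7. S3 is drawn with a defined configuration in the reactant. H7 is the sole hydrogen on C7. The product side holds two molecules. One is `C[S:3][OH:1]`, the sulfenic acid, which has the methyl group on its sulfur atom S3 and the former H7 on its oxygen atom O1; this sulfur carries two groups and is drawn with no configuration. The other is `[S:2]=[C:7](C1CC1)C1CC1`, the thiocarbonyl compound, which contains C7 and S2. H7-O1 is the new bond of the product side. C7-H7 breaks, and S2-S3 breaks, which parts the atoms S3 and O1 from the atoms S2 and C7. C7-S2 rises to a double bond. S3-O1 drops to a single bond. The ring at the transition state has five atoms: H7, C7, S2, S3 and O1. Everything here is at B3LYP-D3(BJ)/def2-SVP in the gas phase, the geometries and harmonic frequencies too; the class is one in which one molecule becomes two; a reaction energy here is the product side's energy less the reactant side's, taken between the separate, relaxed molecules of the two sides; 298.15 K, every species an ideal gas at 1 atm. A correction of -13.9 kcal/mol leads from this step's reaction energy of 3.9 kcal/mol in electronic energy to -10.0 kcal/mol in free energy. By itself the entropy term is -12.2 kcal/mol: each of the two products has translation and rotation of its own, where the one reactant had a single share; beside the entropy term stands -1.7 kcal/mol of zero-point energy and thermal enthalpy. Taking every class together, over 8,144 computed steps in which one molecule becomes two, none larger than 24 non-hydrogen atoms, the corrections have their median at -15.1 kcal/mol; -17.1 kcal/mol to -13.3 kcal/mol holds four in five; so a step of no known class is estimated by its electronic reaction energy less 15.1 kcal/mol, with 2.0 kcal/mol as the margin. The margin is too narrow for some kinds of splitting, though, which take off about 18 kcal/mol. -14.2 kcal/mol is the median correction of 83 counted steps of this one class; four in five of them lie from -15.4 kcal/mol to -13.5 kcal/mol; the step told here stands inside that range. For a further step of the class: take 14.2 kcal/mol off its electronic reaction energy to obtain the one in free energy; margin 1.2 kcal/mol, that range's farthest reach from its median; a margin here is on the correction alone, not on the reaction energy's own accuracy. On this step, by the count of molecules alone, 3.9 kcal/mol less 15.1 kcal/mol gives -11.2 kcal/mol, 1.2 kcal/mol from the computed -10.0 kcal/mol: inside the count's margin of 2.0 kcal/mol. With the class's median instead, 3.9 kcal/mol less 14.2 kcal/mol makes -10.3 kcal/mol, 0.3 kcal/mol away from the computed -10.0 kcal/mol, inside the class's margin of 1.2 kcal/mol; here the class's rule comes nearer. A basis as small as def2-SVP describes oxidised sulfur poorly. On the same geometries the more reliable ωB97M-V/def2-TZVP gives this step an electronic reaction energy of +11.0 kcal/mol.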